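Which bonds have to be made and broken in the step `Br[C:3](=[CH2:2])[CH:1]=[O:7].C1C[CH:6]=[CH:8]O1>>Br[C:3]1=[CH:1][O:7][C@H:6]2CCO[C@H:8]2[CH2:2]1`, and what stands at the reacting atoms on each side? As drawn, from left to right, this step is a hetero-Diels-Alder reaction of a heterodiene with an alkene. C2-C8 and O7-C6 are the two bonds to be made, and no pair of bonded atoms comes apart. C2-C3, C1-O7 and C8-C6 each drop to a single bond, and C3-C1 rises to a double bond. On the left, `[CH2:2]=[C:3](Br)[CH:1]=[O:7]` is an aldehyde of three carbons: C1 is the aldehyde carbon, with one hydrogen and a double bond to O7; C3 carries the bromine and is joined to C1; C2 is the methylene end, double-bonded to C3. O7, C1, C3 and C2 make up the heterodiene. Its partner `[CH:6]1=[CH:8]OCC1` is a five-membered ring with one oxygen, and its double bond lies between C6 and C8. C8 carries one hydrogen and the ring oxygen; C6 carries one hydrogen and a ring methylene. On the right, `Br[C:3]1=[CH:1][O:7][C@H:6]2CCO[C@H:8]2[CH2:2]1` has a new six-membered ring holding C2, C3, C1, O7, C6 and C8, and this ring shares the C8-C6 edge with the five-membered ring. C6 now bears O7, C8 bears C2, and each of the two is drawn with a defined configuration. The bromine sits on C3, at the new double bond. By reaction energy is meant the difference between the separate, relaxed molecules of the two sides; the comparison is of electronic energies in the gas phase; the geometries come from B3LYP-D3(BJ)/def2-SVP and stay the same at both levels. This step's reaction energy is -25.6 kcal/mol at B3LYP/def2-SVP and -32.1 kcal/mol at B3LYP-D3(BJ)/def2-SVP: a shift of -6.5 kcal/mol. For this class (174 counted steps), shifts run from -8.8 kcal/mol to -5.6 kcal/mol in eight cases of ten, with a median of -6.8 kcal/mol; among those counted, this step lies inside that span. As to a further step of the class, the estimate of the reaction energy at B3LYP-D3(BJ)/def2-SVP is the value at B3LYP/def2-SVP less 6.8 kcal/mol; the margin is 2.0 kcal/mol (how far the span above reaches from its median); the margin is on the shift between the two levels alone, not on how accurate either level is. Worked on this step, -25.6 kcal/mol less 6.8 kcal/mol makes -32.4 kcal/mol; at B3LYP-D3(BJ)/def2-SVP the calculation gives -32.1 kcal/mol; the difference, 0.3 kcal/mol, is inside the margin.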